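The bonds come first: in `CC(C)[C:2](=[O:4])[CH2:1][SiH:5](C)C>>CC(C)[C:2]([O:4][SiH:5](C)C)=[CH2:1]`, Si5-C1 has to break and Si5-O4 has to form. On the same drawing, C2-O4 drops to a single bond and C1-C2 rises to a double bond. The step drawn here, read from left to right, is a 1,3-shift of a silyl group from carbon to oxygen.

Let us take our time over the questions this puts on the board. How high is the saddle point between these two structures? When we say "the barrier", which kind of energy do we mean? And from which minimum do we start counting?

Before we write any energy down, the level is ωB97M-V/def2-TZVP//B3LYP-D3(BJ)/def2-SVP in the gas phase and the energies are given in electronic energy, unless something else is named; a barrier is counted from the reactant at its lowest located minimum. We start from the bare electronic energy, and our reference is a barrier in electronic energy above the reactant at its lowest located minimum at ωB97M-V/def2-TZVP//B3LYP-D3(BJ)/def2-SVP in the gas phase that comes to 30.7 kcal/mol.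

The zero-point term is the next one to bring in, and here we write a barrier in electronic energy with zero-point energy above the reactant at its lowest located minimum at ωB97M-V/def2-TZVP//B3LYP-D3(BJ)/def2-SVP in the gas phase that comes to 29.9 kcal/mol. Going from electronic energy to electronic energy with zero-point energy at B3LYP-D3(BJ)/def2-SVP in the gas phase moves the barrier, counted from the reactant at its lowest located minimum, by 0.8 kcal/mol, which counts as about the same.

Enthalpy is the next entry, with a barrier in enthalpy above the reactant at its lowest located minimum at ωB97M-V/def2-TZVP//B3LYP-D3(BJ)/def2-SVP in the gas phase that comes to 29.4 kcal/mol. Going from electronic energy to enthalpy at B3LYP-D3(BJ)/def2-SVP in the gas phase lowers the barrier, counted from the reactant at its lowest located minimum, by 1.3 kcal/mol.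

The free energy of activation is the free-energy difference between the saddle point and the starting minimum, taken at a stated temperature and standard state.

We begin with the harmonic treatment, and the calculation places a barrier in free energy (harmonic, 1 atm) above the reactant at its lowest located minimum at ωB97M-V/def2-TZVP//B3LYP-D3(BJ)/def2-SVP in the gas phase that comes to 30.8 kcal/mol. Going from electronic energy to free energy (harmonic, 1 atm) at B3LYP-D3(BJ)/def2-SVP in the gas phase moves the barrier, counted from the reactant at its lowest located minimum, by 0.1 kcal/mol, which counts as about the same. With the low modes treated after Grimme, we have a barrier in free energy (low modes after Grimme, 1 atm) above the reactant at its lowest located minimum at ωB97M-V/def2-TZVP//B3LYP-D3(BJ)/def2-SVP in the gas phase that comes to 30.6 kcal/mol.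

The standard state is the last switch on our list. The harmonic treatment now gives a barrier in free energy (harmonic, 1 M) above the reactant at its lowest located minimum at ωB97M-V/def2-TZVP//B3LYP-D3(BJ)/def2-SVP in the gas phase that comes to 30.8 kcal/mol. The low modes after Grimme bring a barrier in free energy (low modes after Grimme, 1 M) above the reactant at its lowest located minimum at ωB97M-V/def2-TZVP//B3LYP-D3(BJ)/def2-SVP in the gas phase that comes to 30.6 kcal/mol.

That leaves the zero of the count, our third question. So far every barrier on the board starts from the reactant at its lowest located minimum, but the path has a minimum of its own at its reactant end. Taking that point as the zero, we write a barrier in electronic energy above the minimum at the reactant end of the path at ωB97M-V/def2-TZVP//B3LYP-D3(BJ)/def2-SVP in the gas phase that comes to 29.5 kcal/mol.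

Where does the step lead?

The path shows a reaction energy in electronic energy between the minima at the two ends of the path at B3LYP-D3(BJ)/def2-SVP in the gas phase that comes to -8.2 kcal/mol.

The step has a reaction energy in electronic energy between the minima at the two ends of the path at ωB97M-V/def2-TZVP//B3LYP-D3(BJ)/def2-SVP in the gas phase that comes to -10.2 kcal/mol.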